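Student: In the rearrangement of `C/C=C\C1(N)OC1(C)O` to `CC(C)/C=C(/N)C(=O)O`, how does a methyl group get from one end of the molecule to the other, and what does that cost?

Tutor: Start with the ring of atoms in which the bonds change. Written with labels, the step is `C/[CH:5]=[CH:9]\[C:6]1(N)[O:2][C:7]1(O)[CH3:8]>>C[CH:5](/[CH:9]=[C:6](/N)[C:7](O)=[O:2])[CH3:8]`. Go round from the methyl carbon C8 to its neighbour C7, on to the oxygen O2, to C6, to C9, to C5, and back across open space to C8. That makes six reacting atoms in a ring at the transition state. Part of that loop is already a ring in the drawn reactant: O2, C6 and C7 are the three members of an epoxide, with the amino group on C6 and the hydroxyl group and the methyl group on C7.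

Now read off what has to happen. C5-C8 forms, which puts the methyl carbon on the alkene end. C8-C7 breaks, which releases it from the epoxide carbon. C6-O2 breaks, which opens the small ring. Around these three, C7-O2 rises to a double bond and makes the acid group, C6-C9 rises to a double bond, and C5-C9 drops to a single bond.

That leaves questions. Do the ring opening and the methyl shift happen as one event? Where on the path does the top lie, and how high is it?

Two conventions before any number: the bond orders are of Wiberg's kind, in the IAO basis, and barriers are counted from the minimum at the reactant end of the path; unless something else is named they are given in electronic energy, in the gas phase, at B3LYP-D3(BJ)/def2-SVP.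

Look at the epoxide and at the methyl carbon near the start of the stretch: 24% into the stretch of the path in which the bonds change, the electronic energy at B3LYP-D3(BJ)/def2-SVP in the gas phase stands at 12.2 kcal/mol above the minimum at the reactant end of the path; C5-C8 is 3.20 Å long (bond order 0.00), C8-C7 is 1.53 Å long (0.97), C6-O2 is 2.00 Å long (0.40). For the sequence of the ring opening and the new carbon-carbon bond, along the path C5-C8 lags behind C6-O2. The methyl carbon's old bond stands in the same relation to the epoxide bond: along the path C8-C7 lags behind C6-O2. As to the shape of the whole event, the path runs in two stages through a single transition state, with no minimum between them.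

Next, the top. In the calculation the transition state comes at 77% of the stretch of the path in which the bonds change. The energy there corresponds to a barrier in electronic energy above the minimum at the reactant end of the path at B3LYP-D3(BJ)/def2-SVP in the gas phase that comes to 61.6 kcal/mol. A single-point energy on the same geometries yields a barrier in electronic energy above the minimum at the reactant end of the path at ωB97M-V/def2-TZVP//B3LYP-D3(BJ)/def2-SVP in the gas phase that comes to 70.9 kcal/mol.

What remains to look at is the methyl carbon on the product side, between its old partner C7 and its new partner C5. The last point answers that: 98% into the stretch of the path in which the bonds change, the electronic energy at B3LYP-D3(BJ)/def2-SVP in the gas phase stands at 25.8 kcal/mol above the minimum at the reactant end of the path; C5-C8 is 2.04 Å long (bond order 0.87), C8-C7 is 2.40 Å long (0.05), C6-O2 is 2.39 Å long (0.05).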